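On seeing `N#CCC[CH2:6][c:1]1[n:7][o:4][c:3](=O)[o:5]1>>N#CCC[CH2:6][N:7]=[C:1]=[O:5].O=[C:3]=[O:4]`, the forecaster thought of the weak nitrogen-oxygen bond N7-O4 as the natural trigger.

The step drawn here, read from left to right, is a loss of carbon dioxide from a dioxazolone to an isocyanate (the Lossen type).

The reactant holds a five-membered ring with one nitrogen, two oxygens and two carbons. C1 carries the chain through C6, and two further methylene groups separate C6 from the cyano group. C3 carries a carbonyl oxygen and is bonded to O4 and O5. To reach the drawn products, C6-N7 forms, while C6-C1, N7-O4 and C3-O5 break. C1 stays with N7 and O5 in the isocyanate, and C3 leaves with O4 and its carbonyl oxygen as carbon dioxide.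

The forecaster reasoned that all of this should happen in one event. It expected C3-O5 to open as C6 slid from C1 onto N7. The forecaster judged a primary alkyl carbon to be a modest migrator, and it expected that to push the barrier up. The forecaster thought the pull of two very stable products should lower the free-energy barrier relative to the electronic one. The forecaster argued that breaking N7-O4 with C6 only partly transferred should still have its cost. The forecaster inferred a single free-energy barrier from these opposing effects. For the geometry, the forecaster pictured C6 bridging C1 and N7 at the saddle point, and it expected C3-O5 to be opened only in part. Bond breaking should be clearly under way at that point, and the two products should be still unformed. The forecaster concluded that the transition state should be central.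

Distances come first. The reactant minimum has C6-C1 measuring 1.48 Å at the reactant end of the path, N7-O4 measuring 1.41 Å and C3-O5 measuring 1.39 Å. The optimised saddle point has C6-C1 measuring 1.56 Å at the transition state. The forecast of 1.85 Å for C6-C1 came out 0.29 Å too long. The ring opening at O5 stands at C3-O5 measuring 2.25 Å. The forecast of 1.75 Å for C3-O5 came out 0.50 Å too short. The same structure holds N7-O4 measuring 1.92 Å. The new bond to nitrogen appears with C6-N7 measuring 2.20 Å, and its final form has C6-N7 measuring 1.44 Å at the product end of the path.

Bond orders describe the same saddle point in a second way, and by bond order is meant the Wiberg bond order in the IAO basis, by charge the IAO charge. The bond order of C6-C1 at the transition state, 0.82, is larger than that of N7-O4, 0.35, and the bond order of N7-O4 at the transition state, 0.35, is larger than that of C3-O5, 0.15. The new bond to nitrogen appears as C6-N7 with a bond order of 0.14 at the transition state. Two further bonds appear as C1-O5 with a bond order of 1.54 and O4-C3 with a bond order of 1.70.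

How far has each bond come on its way from reactant to product? C6-N7 has made 13% of its change in bond order, and C6-C1 has made 19% of its change in bond order. N7-O4 has made 65% of its change in bond order, and C3-O5 has made 85% of its change in bond order. On average the four forming and breaking bonds stand at 46% of their change in bond order, with a synchronicity of 0.57 at the transition state. The blind forecast that the transition state would be central holds: the transition state is central. The path has a single stage.

The two oxygens of the breaking ring bonds can be followed through their charges. O5 has a charge of -0.30 e on O5 at the reactant end of the path and a charge of -0.49 e on O5 at the transition state. O4 has a charge of -0.21 e on O4 at the reactant end of the path and a charge of -0.29 e on O4 at the transition state.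

The remaining question is the height of the climb. Barriers are counted from the minimum at the reactant end of the path; unless something else is named they are given in free energy (low modes after Grimme, 1 atm), in the gas phase, at B3LYP-D3(BJ)/def2-SVP. The whole step carries a reaction energy of -49.1 kcal/mol in free energy (low modes after Grimme, 1 atm) between the minima at the two ends of the path at B3LYP-D3(BJ)/def2-SVP in the gas phase. Going from the gas phase to the SMD (solvation model based on density) continuum model of acetonitrile at B3LYP-D3(BJ)/def2-SVP, in electronic energy, moves the barrier, counted from the reactant at its lowest located minimum, by 0.4 kcal/mol, which counts as about the same. Going from the gas phase to the SMD (solvation model based on density) continuum model of toluene at B3LYP-D3(BJ)/def2-SVP, in electronic energy, moves the barrier, counted from the reactant at its lowest located minimum, by 0.5 kcal/mol, which counts as about the same. For the barrier itself, one figure is a 40.4 kcal/mol barrier in free energy (low modes after Grimme, 1 atm) above the minimum at the reactant end of the path at PBE0-D3(BJ)/def2-TZVP//B3LYP-D3(BJ)/def2-SVP in the gas phase. A second figure is a 37.9 kcal/mol barrier in free energy (low modes after Grimme, 1 atm) above the minimum at the reactant end of the path at ωB97M-V/def2-TZVP//B3LYP-D3(BJ)/def2-SVP in the gas phase. A third is a 34.8 kcal/mol barrier in free energy (low modes after Grimme, 1 atm) above the minimum at the reactant end of the path at B3LYP/6-31G(d)//B3LYP-D3(BJ)/def2-SVP in the gas phase. The fourth, on the convention named above, is a 34.6 kcal/mol barrier in free energy (low modes after Grimme, 1 atm) above the minimum at the reactant end of the path at B3LYP-D3(BJ)/def2-SVP in the gas phase. The blind forecast of 33.0 kcal/mol for the barrier in free energy (low modes after Grimme, 1 atm) above the minimum at the reactant end of the path at B3LYP-D3(BJ)/def2-SVP in the gas phase came out 1.6 kcal/mol too low, which counts as a hit.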